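`O=[N+]([O-])c1cccc(-[c:6]2[o:1][c:4](=O)[n:5](C3CC3)[n:3]2)c1`

Start with the ring. It has five members: C6, O1, C4, N5 and N3. C6 carries a phenyl ring with a nitro group in the meta position. N5 carries a cyclopropyl group. C4 stands between O1 and N5 and bears the carbonyl oxygen, and N3, between C6 and N5, bears no substituent.

The step as drawn is `O=[N+]([O-])c1cccc(-[c:6]2[o:1][c:4](=O)[n:5](C3CC3)[n:3]2)c1>>O=[C:4]=[O:1].O=[N+]([O-])c1cccc([C:6]#[N+:3][N-:5]C2CC2)c1`.

The step drawn here, read from left to right, is a loss of carbon dioxide from a 1,3,4-oxadiazol-2(3H)-one to a nitrile imine.

Two bonds break, C6-O1 and N5-C4. C4-O1 rises to a double bond, and C4 leaves with both oxygens. On the other side C6 and N3 are drawn with a triple bond, N3 has a positive charge and N5 a negative one. The nitro-bearing ring stays on C6 and the cyclopropyl group stays on N5.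

The saddle point and the minima on both sides were optimised at B3LYP-D3(BJ)/def2-SVP, and each of the other levels is a single point on those structures. Any barrier quoted to a synthetic chemist is a barrier at some level, so two things are open. How high is the saddle point for this step? How far does that number differ from one level to another?

Here is the convention: unless something else is named, barriers are counted from the reactant at its lowest located minimum and given in electronic energy, in the gas phase, at B3LYP-D3(BJ)/def2-SVP. For the level that found the structures, the calculation gives a 56.2 kcal/mol barrier at B3LYP-D3(BJ)/def2-SVP in the gas phase, in electronic energy, above the reactant at its lowest located minimum. The first single point returns a 62.4 kcal/mol barrier at PBE0-D3(BJ)/def2-SVP//B3LYP-D3(BJ)/def2-SVP in the gas phase, in electronic energy, above the reactant at its lowest located minimum. The second returns a 61.9 kcal/mol barrier at M06-2X/def2-TZVP//B3LYP-D3(BJ)/def2-SVP in the gas phase, in electronic energy, above the reactant at its lowest located minimum. The third brings a 61.9 kcal/mol barrier at ωB97X-D/def2-TZVP//B3LYP-D3(BJ)/def2-SVP in the gas phase, in electronic energy, above the reactant at its lowest located minimum. The fourth brings a 63.2 kcal/mol barrier at ωB97M-V/def2-TZVP//B3LYP-D3(BJ)/def2-SVP in the gas phase, in electronic energy, above the reactant at its lowest located minimum.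

What does the whole step cost, with carbon dioxide and the nitrile imine apart from each other? The level that found the structures puts down a 47.9 kcal/mol reaction energy at B3LYP-D3(BJ)/def2-SVP in the gas phase, in electronic energy, between the separate, relaxed molecules of the two sides. In the same sequence of single points, the first entry is a 56.0 kcal/mol reaction energy at PBE0-D3(BJ)/def2-SVP//B3LYP-D3(BJ)/def2-SVP in the gas phase, in electronic energy, between the separate, relaxed molecules of the two sides. The second entry is a 49.8 kcal/mol reaction energy at M06-2X/def2-TZVP//B3LYP-D3(BJ)/def2-SVP in the gas phase, in electronic energy, between the separate, relaxed molecules of the two sides. The third entry is a 47.4 kcal/mol reaction energy at ωB97X-D/def2-TZVP//B3LYP-D3(BJ)/def2-SVP in the gas phase, in electronic energy, between the separate, relaxed molecules of the two sides. The fourth entry is a 51.4 kcal/mol reaction energy at ωB97M-V/def2-TZVP//B3LYP-D3(BJ)/def2-SVP in the gas phase, in electronic energy, between the separate, relaxed molecules of the two sides.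

Now back to the barrier, with each single point set beside the starting level, in the same sequence. Set against B3LYP-D3(BJ)/def2-SVP, PBE0-D3(BJ)/def2-SVP//B3LYP-D3(BJ)/def2-SVP raises the barrier, counted from the reactant at its lowest located minimum, by 6.2 kcal/mol; both barriers are in electronic energy in the gas phase. For the second single point, set against B3LYP-D3(BJ)/def2-SVP, M06-2X/def2-TZVP//B3LYP-D3(BJ)/def2-SVP raises the barrier, counted from the reactant at its lowest located minimum, by 5.7 kcal/mol; both barriers are in electronic energy in the gas phase. For the third, set against B3LYP-D3(BJ)/def2-SVP, ωB97X-D/def2-TZVP//B3LYP-D3(BJ)/def2-SVP raises the barrier, counted from the reactant at its lowest located minimum, by 5.7 kcal/mol; both barriers are in electronic energy in the gas phase. For the fourth, set against B3LYP-D3(BJ)/def2-SVP, ωB97M-V/def2-TZVP//B3LYP-D3(BJ)/def2-SVP raises the barrier, counted from the reactant at its lowest located minimum, by 7.0 kcal/mol; both barriers are in electronic energy in the gas phase.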